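`N#[C:7][NH:1]C/[CH:8]=[C:3](\N)O`

A cyano group sits on N1, which also carries one hydrogen, and a methylene carbon joins N1 to C8; C3, the other end of the double bond from C8, carries an amino group and a hydroxyl group: `N#[C:7][NH:1]C/[CH:8]=[C:3](\N)O>>N#[C:7][C:3](N)(O)[CH:8]1C[NH:1]1`. A carbon-carbon bond forms, a carbon-nitrogen bond forms, a carbon-nitrogen bond breaks and a carbon-carbon double bond becomes a single bond: this pattern the step shares with the other members of its class, steps that start from one molecule, all from two public data sets, all recomputed alike. Of a structure only the changing bonds, and which of them have an atom in common, decide on membership; 10 non-hydrogen atoms is the largest member's size. The reactant is one open chain with no ring, and C8 carries a single hydrogen beside its double bond. The cyano group changes its home: N1-C7 breaks and C3-C7 forms, taking it from nitrogen to the carbon with the amino and hydroxyl groups. In the same step N1-C8 forms and C3-C8 drops to a single bond. The product has a new three-membered ring made of N1, C8 and the methylene carbon. C3 is now a saturated carbon bearing the cyano, amino and hydroxyl groups and C8. C8 bears its hydrogen, the bond to C3 and two ring bonds, and N1 bears its hydrogen and two ring bonds. Electronic energies in the gas phase, barriers from the minimum at the reactant end of the path; both levels on geometries from B3LYP-D3(BJ)/def2-SVP. This step's barrier is 78.2 kcal/mol at B3LYP/def2-SVP and 77.7 kcal/mol at B3LYP-D3(BJ)/def2-SVP: it moves by -0.5 kcal/mol. Of its class 182 steps are computed alike: for them that move has a median of -0.7 kcal/mol, and eight of ten lie between -1.8 kcal/mol and +0.2 kcal/mol: this step lies inside that span. A median move of -0.7 kcal/mol is less than the scatter around it: the allowance counts for more than the median; what carries over to a next step computed alike is the barrier at B3LYP/def2-SVP plus the class's median, with an allowance of 1.1 kcal/mol, as an estimate of the barrier at B3LYP-D3(BJ)/def2-SVP: in the class itself that held for eight of ten or more of the steps. If nothing is added, this step's barrier at B3LYP/def2-SVP is 0.5 kcal/mol off the one at B3LYP-D3(BJ)/def2-SVP; once the median is added the distance is 0.2 kcal/mol (the sum: 77.5 kcal/mol): within the allowance. The 182 steps counted include this step.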